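`O=[c:5]1[o:7][c:3](-c2ccc(Cc3ccccc3)s2)[n:1][s:4]1`

C3-O7 and S4-C5 are the two bonds to break in `O=[c:5]1[o:7][c:3](-c2ccc(Cc3ccccc3)s2)[n:1][s:4]1>>O=[C:5]=[O:7].c1ccc(Cc2ccc([C:3]#[N+:1][S-:4])s2)cc1`, while C3-N1 and C5-O7 stay in place and gain bond order. As drawn, from left to right, this step is a loss of carbon dioxide from a 1,3,4-oxathiazol-2-one to a nitrile sulfide.

The reactant `O=[c:5]1[o:7][c:3](-c2ccc(Cc3ccccc3)s2)[n:1][s:4]1` is built on a five-membered ring. Going round it by label gives N1, C3, O7, C5 and S4, with S4 bonded back to N1. C3 lies between N1 and O7 and bears the ring's one carbon substituent, a thiophene ring joined through a carbon next to the thiophene sulfur. The other carbon next to that sulfur bears a benzyl group, a methylene linking the thiophene to a phenyl ring. C5 lies between O7 and S4 and is a carbonyl carbon, with an unlabelled oxygen doubly bonded to it outside the ring. N1, O7 and S4 bear nothing outside the ring.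

Breaking C3-O7 and S4-C5 cuts the ring at two places and leaves two fragments; no pair of atoms that was apart in the reactant ends up bonded. One fragment is carbon dioxide, `O=[C:5]=[O:7]`: C5-O7 rises to a double bond, and C5 now bears two doubly bonded oxygens. The other is `[S-:4][N+:1]#[C:3]c1ccc(Cc2ccccc2)s1`, an open chain of C3, N1 and S4. In it C3-N1 is drawn as a triple bond, N1 bears a formal positive charge, and S4 is a terminal sulfur with a formal negative charge.

Electronic energies in the gas phase, barriers from the reactant at its lowest located minimum; both levels on geometries from B3LYP-D3(BJ)/def2-SVP. At M06-2X/def2-TZVP this step's barrier is 40.2 kcal/mol, at ωB97M-V/def2-TZVP 41.4 kcal/mol: a move by +1.2 kcal/mol. For that change the class's median is +1.1 kcal/mol over 170 steps computed alike; eight of ten lie between +0.7 kcal/mol and +1.2 kcal/mol; this step lies at the upper edge of that span. Add the class's median to a barrier at M06-2X/def2-TZVP: in eight of ten or more of these steps the sum lay within 0.4 kcal/mol of the barrier at ωB97M-V/def2-TZVP; on a next step of the class allow for as much. On this step itself 40.2 kcal/mol with the median added gives 41.3 kcal/mol, 0.1 kcal/mol from the 41.4 kcal/mol at ωB97M-V/def2-TZVP: within that allowance; with nothing added the two barriers lie 1.2 kcal/mol apart; this step is one of the 170 steps counted.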